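Take `[CH:2]#[N+:8][CH2-:6].Fc1ccccc1[C:4]#[CH:9]>>Fc1ccccc1[C:4]1=[CH:9][CH2:6][N:8]=[CH:2]1` and look first at what sits on the atoms that react. The step drawn here, read from left to right, is a 1,3-dipolar cycloaddition of a nitrile ylide to an alkyne. What do you see on the ylide? C2 is a terminal carbon with one hydrogen, triple-bonded to N8, which carries the formal positive charge. N8 also holds C6, a methylene end with two hydrogens and the formal negative charge. And on the alkyne? C9 is the terminal carbon, with one hydrogen. C4 carries the phenyl ring, and that ring has its fluorine on the carbon next to the one attached to C4. Which bonds form? There are two new bonds: C2-C4 and C6-C9. What is new in the product? It has a five-membered ring of C2, C4, C9, C6 and N8, uncharged as drawn, with a double bond C4-C9 where the triple bond stood and a double bond from N8 to C2. Gas phase, electronic energies, barriers from the separated molecules; the geometries come from B3LYP-D3(BJ)/def2-SVP. From M06-2X/def2-TZVP to ωB97M-V/def2-TZVP this step's barrier goes from 8.7 kcal/mol to 8.3 kcal/mol: by -0.4 kcal/mol. In its class, 143 steps computed alike, the same change comes to -0.4 kcal/mol in the median and to between -0.7 kcal/mol and 0.0 kcal/mol in eight of ten: this step lies inside that span. The class's median move is small, -0.4 kcal/mol, so it is the allowance that counts; the barrier at ωB97M-V/def2-TZVP of a next step computed alike is estimated by its barrier at M06-2X/def2-TZVP with the class's median added, give or take 0.4 kcal/mol: the sum lay that near in eight of ten or more of the steps counted. Two distances for this step: 0.4 kcal/mol between its barriers at M06-2X/def2-TZVP and at ωB97M-V/def2-TZVP as they stand, 0.0 kcal/mol once the median is added (8.3 kcal/mol): the latter is within the allowance. This step is one of the 143 steps counted.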